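How high is the barrier of the step below in two kinds of calculation on one set of geometries, where does the difference between them stand among steps of the same class, and what is to be allowed for on a next step of that class?

The reaction as drawn is `FC(F)(F)[C:3]([CH:2]=[CH2:4])=[O:7].C1C[CH:6]=[CH:8]1>>FC(F)(F)[C:3]1=[CH:2][CH2:4][C@@H:8]2CC[C@@H:6]2[O:7]1`. The trifluoromethyl group sits on C3, the carbonyl carbon, which is bonded to O7 and C2, while C2 carries one hydrogen and C4 carries two. As drawn, from left to right, this step is a hetero-Diels-Alder reaction of a heterodiene with an alkene.

The heterodiene `[CH2:4]=[CH:2][C:3](=[O:7])C(F)(F)F` supplies the chain O7, C3, C2, C4, with a double bond between O7 and C3, a double bond between C2 and C4, and the single bond C2-C3 between them. The alkene `[CH:6]1=[CH:8]CC1` is a ring of four carbons. Its double bond joins C6 and C8, each of which bears one hydrogen and is bonded to one of the two unlabelled methylene carbons of the ring.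

Two bonds form: C4-C8 joins the methylene end of the chain to one alkene carbon, and O7-C6 joins the carbonyl oxygen to the other. C3-O7 drops to a single bond, C4-C2 drops to a single bond, and C8-C6 drops to a single bond. C2-C3 rises to a double bond. At the saddle point the reacting atoms form a ring of six atoms, and the shape is endo.

The product `FC(F)(F)[C:3]1=[CH:2][CH2:4][C@@H:8]2CC[C@@H:6]2[O:7]1` has a new six-membered ring of O7, C3, C2, C4, C8 and C6, which shares the C8-C6 bond with the four-membered ring. C3 now bears the trifluoromethyl group, O7 and a double bond to C2, C4 is a methylene carbon, C6 bears O7, and C8 bears C4.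

Counted from the separated molecules: electronic energies, gas phase, geometries from B3LYP-D3(BJ)/def2-SVP throughout. From B3LYP/def2-SVP to B3LYP-D3(BJ)/def2-SVP this step's barrier goes from 16.4 kcal/mol to 8.5 kcal/mol: by -7.9 kcal/mol. Over 153 steps of the class, computed alike, that change has a median of -7.4 kcal/mol; its middle eight tenths run from -8.5 kcal/mol to -6.5 kcal/mol: this step lies inside that span. For a next step of this class computed alike: add the class's median to the barrier at B3LYP/def2-SVP and allow for 1.1 kcal/mol: in eight of ten or more of these steps the sum lay that near the barrier at B3LYP-D3(BJ)/def2-SVP. For this step the sum is 9.0 kcal/mol and the barrier at B3LYP-D3(BJ)/def2-SVP 8.5 kcal/mol: 0.5 kcal/mol apart, within the allowance; taken as it is, the barrier at B3LYP/def2-SVP misses that at B3LYP-D3(BJ)/def2-SVP by 7.9 kcal/mol; this step is one of the 153 steps counted.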